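`[H]/[N:4]=[C:2](/O)[CH:5](N)[C:9](C)=O`

Look at the bonds that have to be made and broken, N4-C9 and C9-C5, in this reaction: `[H]/[N:4]=[C:2](/O)[CH:5](N)[C:9](C)=O>>C[C:9](=O)[NH:4]/[C:2](O)=[CH:5]/N`. Its class: steps of two public data sets, computed anew, in which bonds between the same elements form, break and change their order in the same pattern.

What is the reactant, then? You have one open chain, with every atom neutral as drawn. Start at N4: this nitrogen carries one hydrogen and is joined by a double bond to C2. C2 carries a hydroxyl group and is joined by a single bond to C5. C5 carries one hydrogen and an amino group, and its fourth bond goes to C9. C9 is a carbonyl carbon with a methyl group on it, so C5 bears an acetyl group.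

Which atoms take part? The labels tell you: N4, C2, C5 and C9. The hydroxyl group, the amino group, the methyl group and the carbonyl oxygen carry no label, and each one stays on its atom. Every hydrogen stays on its atom as well, so one molecule gives one isomeric molecule.

What is new in the product? C9-C5 breaks and N4-C9 forms in the same step, so the acetyl group passes from carbon to nitrogen. N4 now bears that acetyl group and its hydrogen. N4-C2 drops to a single bond, and C2-C5 rises to a double bond, which leaves C5 with its hydrogen and its amino group.

And the saddle point between the two? There, the reacting atoms N4, C2, C5 and C9 form a ring of four atoms.

Geometries from B3LYP-D3(BJ)/def2-SVP; on them electronic energies in the gas phase, barriers from the minimum at the reactant end of the path. The barrier of this step: 58.7 kcal/mol at M06-2X/def2-TZVP; 60.3 kcal/mol at ωB97M-V/def2-TZVP; the move, +1.6 kcal/mol. For that change the class's median is -0.1 kcal/mol over 282 steps computed alike; eight of ten lie between -0.8 kcal/mol and +1.0 kcal/mol; this step lies over the upper end of that span. The class's median move, -0.1 kcal/mol, is small: what counts on a next step of this class computed alike is the allowance: the barrier at M06-2X/def2-TZVP with the median added came within 1.1 kcal/mol of the barrier at ωB97M-V/def2-TZVP in eight of ten or more of these steps. This step's own sum, 58.6 kcal/mol, misses its barrier at ωB97M-V/def2-TZVP by 1.7 kcal/mol: more than the allowance; with nothing added the two barriers lie 1.6 kcal/mol apart; this step is itself among the 282 steps counted.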